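Draw the two molecules side by side: `N[CH:6](N)[NH:3][CH:2]=O` and `N[CH2:6][NH:3][CH:2]=O`. Both have a formyl group on N3, and N3 is joined to C6. In both, C6 holds one amino group and the hydrogen H6. The one change sits on C6 itself, a reacting atom: the amino member has a second amino group there, and the hydrogen member has a second hydrogen. The step is drawn alike for both. C2-H6 forms, C6-H6 breaks, N3-C2 breaks, and C6-N3 rises to a double bond, with the reacting atoms in a ring of four atoms at the transition state. The amino member ends as `N=C(N)N` and the hydrogen member as `[H]/N=C\N`, each with formaldehyde, `C=O`.

The forecaster reasoned that the extra amino group would push electron density onto C6 and into the departing C6-H6 bond. It reasoned that this would make the hydride-like transfer to C2 go more easily. It argued that positive character developing on C6 would be spread over two amino nitrogens, and that the guanidine product would enjoy extended conjugation. It judged that lone-pair stabilisation of the reactant would be a smaller effect. The forecaster concluded that the amino member would have the lower barrier, and it guessed the size of the gap.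

Barriers are counted from the minimum at the reactant end of the path; unless something else is named they are given in electronic energy, in the gas phase, at ωB97M-V/def2-TZVP//B3LYP-D3(BJ)/def2-SVP. The blind forecast that the amino member would have the lower barrier holds: the barrier in electronic energy above the minimum at the reactant end of the path at ωB97M-V/def2-TZVP//B3LYP-D3(BJ)/def2-SVP in the gas phase for the amino member, 58.6 kcal/mol, is lower than that for the hydrogen member, 69.3 kcal/mol. On the size of the gap, the blind forecast of 6.0 kcal/mol for the gap by which the amino member would lie below the other, both barriers taken in electronic energy above the minimum at the reactant end of the path at ωB97M-V/def2-TZVP//B3LYP-D3(BJ)/def2-SVP in the gas phase, came out 4.7 kcal/mol too small. Set side by side in the calculation, the barrier in electronic energy above the minimum at the reactant end of the path at ωB97M-V/def2-TZVP//B3LYP-D3(BJ)/def2-SVP in the gas phase of the amino member lies 10.7 kcal/mol below that of the hydrogen member.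

Now the transition states. The group stands on C6. The bond to ask about next is C6-H6, the one breaking at that carbon. C6-H6 at the transition state of the hydrogen member, 1.65 Å, is longer than that bond at the transition state of the amino member, 1.59 Å. At the other end of the moving hydrogen, C2-H6 at the transition state of the amino member, 1.41 Å, is longer than that bond at the transition state of the hydrogen member, 1.31 Å. Around H6 itself, C2-H6 at the transition state of the amino member, 1.41 Å, is shorter than C6-H6, 1.59 Å, and C6-H6 at the transition state of the hydrogen member, 1.65 Å, is longer than C2-H6, 1.31 Å.

That leaves N3-C2, the bond that lets formaldehyde go, and the question of how far each bond has come. Bond orders are Wiberg bond orders in the IAO basis, at B3LYP-D3(BJ)/def2-SVP. The two members are about the same in the N3-C2 distance and the synchronicity, all at the transition state. Taking the three bonds as a group, the mean share of their change in bond order that the three forming and breaking bonds have made at the transition state of the amino member, 48%, is smaller than that at the transition state of the hydrogen member, 55%. Bond by bond, C2-H6 is further along than N3-C2 at the transition state of the amino member, and at the transition state of the amino member, C6-H6 is further along than N3-C2. Turning to the hydrogen member, C2-H6 is further along than N3-C2 at the transition state of the hydrogen member, and at the transition state of the hydrogen member, C6-H6 is further along than N3-C2. The transition state is central in both members.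

As for where the step ends, the reaction energy in electronic energy between the minima at the two ends of the path at ωB97M-V/def2-TZVP//B3LYP-D3(BJ)/def2-SVP in the gas phase for the amino member, 17.2 kcal/mol, is lower than that for the hydrogen member, 25.6 kcal/mol.

And the C6-H6 distance at the transition state, does it go along with the barrier here?

In this pair the lower barrier in electronic energy above the minimum at the reactant end of the path at ωB97M-V/def2-TZVP//B3LYP-D3(BJ)/def2-SVP in the gas phase goes with the shorter C6-H6 distance at the transition state.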